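Look at the reactant, `C[O:9][C@H:3]1C[C@H:2]1CO`, and read off what sits where. You see a ring of three carbons. C3 carries the methoxy oxygen O9 and the hydrogen H3. Its ring neighbour C2 carries the hydroxymethyl group and a hydrogen of its own. The remaining ring member is a plain methylene carbon, joined to both C3 and C2.

Now look at the product, `C[O+:9]=[C-:3]C[CH2:2]CO`. What has changed? The chain is open, so the ring bond C3-C2 breaks. H3 has left its carbon, so C3-H3 breaks, and C2-H3 forms. C2 ends up as a methylene carbon in the chain. C3 keeps two partners only, the methylene carbon and O9, and is drawn with a negative formal charge. O9 is drawn with a positive formal charge, and O9-C3 rises to a double bond. Here is the whole step with its labels: `C[O:9][C@H:3]1C[C@H:2]1CO>>C[O+:9]=[C-:3]C[CH2:2]CO`.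

Which atoms take part at the saddle point? They are C3, C2 and H3, and there the reacting atoms form a ring of three atoms, with the hydrogen passing from one carbon to its neighbour while these two carbons part.

How high is the barrier for such a step, and how much does the number move when the level changes? You need a convention before any energy is named: energies are given in electronic energy at B3LYP-D3(BJ)/def2-SVP in the gas phase, unless something else is named, and a barrier is counted from the minimum at the reactant end of the path. The saddle point and the minima on both sides were optimised at that level, and every other level is a single point on those structures.

Start with the geometry's own level, where the calculation gives a barrier of 57.4 kcal/mol in electronic energy above the minimum at the reactant end of the path at B3LYP-D3(BJ)/def2-SVP in the gas phase. The reaction energy comes with it, and the calculation gives a 33.5 kcal/mol reaction energy in electronic energy between the minima at the two ends of the path at B3LYP-D3(BJ)/def2-SVP in the gas phase.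

What comes next by name? Take away the dispersion term and keep everything else, and the calculation gives a barrier of 57.2 kcal/mol in electronic energy above the minimum at the reactant end of the path at B3LYP/def2-SVP//B3LYP-D3(BJ)/def2-SVP in the gas phase. As for the shift, set against B3LYP-D3(BJ)/def2-SVP, B3LYP/def2-SVP//B3LYP-D3(BJ)/def2-SVP moves the barrier, counted from the minimum at the reactant end of the path, by 0.2 kcal/mol, which counts as about the same, both in electronic energy in the gas phase. For the two ends of the path the calculation gives a 32.2 kcal/mol reaction energy in electronic energy between the minima at the two ends of the path at B3LYP/def2-SVP//B3LYP-D3(BJ)/def2-SVP in the gas phase.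

One level remains, and for the barrier the calculation gives a barrier of 57.1 kcal/mol in electronic energy above the minimum at the reactant end of the path at ωB97M-V/def2-TZVP//B3LYP-D3(BJ)/def2-SVP in the gas phase. For the reaction energy it gives a 30.9 kcal/mol reaction energy in electronic energy between the minima at the two ends of the path at ωB97M-V/def2-TZVP//B3LYP-D3(BJ)/def2-SVP in the gas phase. And the shift of the barrier? Set against B3LYP-D3(BJ)/def2-SVP, ωB97M-V/def2-TZVP//B3LYP-D3(BJ)/def2-SVP moves the barrier, counted from the minimum at the reactant end of the path, by 0.2 kcal/mol, which counts as about the same, both in electronic energy in the gas phase.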